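`C[N:1]([C:4](c1cccc(C#N)c1)=[O:2])[SiH:7](C)C>>C/[N:1]=[C:4](\c1cccc(C#N)c1)[O:2][SiH:7](C)C`

`C[N:1]([CH:4]=[O:2])[SiH:7](C)C>>C/[N:1]=[CH:4]/[O:2][SiH:7](C)C`

Each of the two reactions drawn here, read from left to right, is a 1,3-shift of a silyl group from nitrogen to oxygen.

The single change between the two structures is the group on C4. The 3-cyanophenyl member has a benzene ring there, joined to C4 through one ring carbon and carrying a cyano group at the meta position. The hydrogen member has a hydrogen atom in that place. The reactant of the 3-cyanophenyl member is thus a benzamide, and that of the hydrogen member a formamide.

The rest of the drawing is shared. N1 carries a methyl group, the carbonyl carbon C4 and a dimethylsilyl group. Si7 holds one hydrogen atom and two methyl groups beside its bond to N1, and C4 is double-bonded to O2.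

In each reaction Si7-O2 forms and Si7-N1 breaks, while N1-C4 rises to a double bond and C4-O2 drops to a single bond. The varied group sits on C4, next to both N1 and O2. C4 forms no new bond and loses none, though its bonds to those two atoms change order. The cyano group of the 3-cyanophenyl member lies out on the ring, away from the reacting atoms.

The products are silyl imidates: N1 keeps its methyl group, C4 keeps its varied group, and O2 carries the dimethylsilyl group.

At 1.0 kcal/mol or less a gap counts as too close to call; the zero of both barriers is the reactant at its lowest located minimum; no structure is optimised anew for the other kind of energy: geometries and harmonic frequencies are those of B3LYP-D3(BJ)/def2-SVP; every barrier below is computed at B3LYP-D3(BJ)/def2-SVP in the gas phase; a free energy here means 298.15 K and an ideal gas at 1 atm for every molecule.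

In electronic energy the barrier is 15.0 kcal/mol for the 3-cyanophenyl member and 20.0 kcal/mol for the hydrogen member: the 3-cyanophenyl member has the lower barrier, by 5.0 kcal/mol.

In free energy the calculation gives 15.0 kcal/mol for the 3-cyanophenyl member and 20.2 kcal/mol for the hydrogen member; the gap is 5.2 kcal/mol, and the lower barrier is the 3-cyanophenyl member's.

Between electronic energy and free energy the two barriers move by 0.0 kcal/mol (the 3-cyanophenyl member) and +0.2 kcal/mol (the hydrogen member); the hydrogen member's barrier less the 3-cyanophenyl member's makes a gap of +5.0 kcal/mol before the change and of +5.2 kcal/mol after, a move of 0.2 kcal/mol.

Taking the counted pairs of the class together, 236 pairs of 163 reactions, 0.6 kcal/mol is the median size of a barrier's move and 0.5 kcal/mol that of a gap's; eight of ten gaps move by 1.2 kcal/mol or less; of the 158 pairs with a called gap in electronic energy the order is the same in free energy for 127, the other way round for 2 and too close to call for 29; the class's count takes in this pair too.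

Where a further pair of the class comes in, the gap in electronic energy carries over to free energy as it is, within 1.2 kcal/mol in eight cases of ten; a single barrier moves further, though by less than twice as much: 0.6 kcal/mol in the median against 0.5 kcal/mol; how true the harmonic treatment is lies outside these numbers.

This pair's own move of the gap, 0.2 kcal/mol, lies within the 1.2 kcal/mol that covers eight cases of ten; the order of the two holds, with the 3-cyanophenyl member the lower in electronic energy as in free energy.

How often such an estimate holds was counted on some computed cases of the class; for further cases it may hold less often.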